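The two reactants, `C=[CH:7][O:4]O` and `C[CH:5]=[CH2:6]`, can be described from their drawings alone. In the vinyl hydroperoxide, C7 is one carbon of a terminal double bond and carries the oxygen O4, which is itself bonded to the hydroxyl oxygen of the hydroperoxy group. In propene, C5 is the inner alkene carbon and bears the methyl group, while C6 is the unsubstituted methylene end. The product `C=[CH:7][CH2:6][C@@H:5](C)[O:4]O` is a single molecule in which the vinyl unit is kept, C7 is attached to C6, and O4 with its hydroxyl oxygen sits on C5 next to the methyl group.

Setting the two sides next to each other gives the list of changes. C6-C7 forms and C5-O4 forms. C7-O4 breaks. C5-C6 drops to a single bond. The four reacting atoms, C7, O4, C5 and C6, make up a four-membered ring at the saddle point, and the second carbon of the vinyl group stands outside that ring.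

What would one expect from these drawings? The forecaster reasoned that a sigma bond adding to an alkene through four centres could not align its orbitals well, so that old bonding would be weakened without enough new bonding in return. It argued that the bond to be cleaved, a carbon-oxygen bond at an unsaturated carbon, should be costly to give up. The forecaster thought that the lone pairs of the neighbouring hydroperoxy oxygen and the methyl group on C5 would take something off the cost, and it expected a barrier well above that of a six-electron pericyclic process all the same. For the geometry, the forecaster pictured C7 roughly between O4 and C6, with the old bond expected to be stretched and the new carbon-carbon contact expected to be long. It reasoned that C7 would have to leave the oxygen before C6 could bind it well, so the breaking bond should have changed more than the forming one.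

Now the saddle point itself. The calculation places C6-C7 at 1.76 Å at the transition state, and C5-O4 at the transition state, 1.97 Å, is longer than C7-O4, 1.63 Å. On the new carbon-carbon contact: the blind forecast of 2.20 Å for C6-C7 at the transition state was 0.44 Å too long. On the carbon-oxygen bond that is given up: the forecast of 2.00 Å for C7-O4 was 0.37 Å too long.

Distances alone leave open how much each bond has changed, and bond orders address that question; bond orders are Wiberg bond orders in the IAO basis and charges are IAO charges, at B3LYP-D3(BJ)/def2-SVP on the data set's geometries. The calculation gives a C6-C7 bond order of 0.67 at the transition state and a C7-O4 bond order of 0.65. Expressed as shares of the change between reactant and product, C6-C7 has made 66% of its change in bond order, and C7-O4 has made 39% of its change in bond order. On these two bonds: the blind forecast that C7-O4 would be further along than C6-C7 at the transition state does not hold: at the transition state, C7-O4 is less advanced than C6-C7. The second new bond, from oxygen to C5, is described by two further statements: C5-O4 has made 40% of its change in bond order at the transition state, and at the transition state, C5-O4 and C7-O4 are about equally far along. For the alkene bond inside the ring the calculation gives a C5-C6 bond order of 1.23 at the transition state. As to where the saddle point stands between the two sides, the three forming and breaking bonds have made 48% of their change in bond order on average, and this is a central transition state.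

The energies need their convention: unless something else is named, an energy here is an electronic energy at B3LYP-D3/TZVP in the gas phase, and a barrier is counted from the separate reactants, each as the data set optimised it on its own. The RGD1 data set gives the energies, at B3LYP-D3/TZVP; ours, on the set's geometries, are the bond orders and charges, at B3LYP-D3(BJ)/def2-SVP; the set assigned the saddle point to this reaction with a trained classifier, and it reports no path followed from it at a DFT level. What is shown below is thus limited in the way that statement describes. The calculation gives a barrier of 55.5 kcal/mol in electronic energy at B3LYP-D3/TZVP in the gas phase (above the separate reactants, each as the data set optimised it on its own). On the height of the barrier: the blind forecast of 55.0 kcal/mol for the barrier in electronic energy at B3LYP-D3/TZVP in the gas phase (above the separate reactants, each as the data set optimised it on its own) was 0.5 kcal/mol too low, which counts as a hit. For the balance between the two sides the calculation gives a -22.9 kcal/mol reaction energy in electronic energy at B3LYP-D3/TZVP in the gas phase (between the molecules of the two sides, each as the data set optimised it on its own). For the back reaction the calculation gives a reverse barrier in electronic energy at B3LYP-D3/TZVP in the gas phase (above the product as the data set optimised it on its own) that comes to 78.4 kcal/mol.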